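Let us begin with what the forecaster could see, and what not. It had the two drawn structures, the list of bonds that change, the method and the question. It had no energy, no length, no bond order from the calculation. Here are the molecules on the board: partner A is `C=C[C:6]#[N+:7][O-:2]`, which bears O2, C6 and N7, and partner B is `[CH2:3]=[C:4](CC)C(=O)OC`, which bears C3 and C4. In partner A the atoms C6, N7 and O2 stand in a row, with a vinyl group on C6. In partner B the methylene carbon C3 is doubly bonded to C4, and C4 carries an ethyl group and a methyl ester group. Two new bonds close a five-membered ring in the product `C=C[C:6]1=[N:7][O:2][C@:4](CC)(C(=O)OC)[CH2:3]1`: C6-C3 forms and O2-C4 forms. C4 ends up bonded to four atoms that are not hydrogen, next to the ring oxygen.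

What did the forecaster make of that? The forecaster reasoned that partner A would be a reactive molecule that should cost little to bend. It thought of partner B as electron-poor through its ester group, so the climb out of the complex of the two should stay small. It expected the two groups on C4 to add something to that climb. On the geometry, the forecaster pictured the bond to the open methylene carbon as further on than the bond from oxygen to the substituted carbon. It expected both forming bonds to be still long against their values in the product. The forecaster reasoned that the ring closure would release a good deal of energy, so the transition state should lie early on the path.

Now we turn to the optimised saddle point, where the reacting atoms form a ring of five atoms and the ester carbonyl group is s-cis to the reacting C3-C4 double bond. We take the carbon-carbon contact to start with, and the saddle point has C6-C3 at 2.18 Å at the transition state. The forecast of 2.17 Å for C6-C3 was 0.01 Å too short, which counts as a hit. For scale, the same pair of atoms ends as C6-C3 at 1.51 Å at the product end of the path.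

Next to ask about is the contact from oxygen. The geometry of the saddle point shows O2-C4 at 2.45 Å at the transition state. On this distance, the forecast of 2.42 Å for O2-C4 was 0.03 Å too short, which counts as a hit. In the finished ring we find O2-C4 at 1.47 Å at the product end of the path.

How far have the bonds come in electronic terms? A word on conventions before we write anything down: charges are IAO charges and bond orders are Wiberg bond orders in the IAO basis, at B3LYP-D3(BJ)/def2-SVP. With that settled, C6-C3 stands at 30% of its change in bond order at the transition state, and O2-C4 stands at 17% of its change in bond order. For the pair we note that the two forming bonds have made 24% of their change in bond order on average. The ring atoms that only change their bond order are worth a line on the board as well: the analysis gives a C6-N7 bond order of 2.05 and a C3-C4 bond order of 1.60. As to where the saddle point sits along the path, the blind forecast that the transition state would be early holds: the transition state is early.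

What remains is the energy, and it needs its own convention: what follows is electronic energy at ωB97M-V/def2-TZVP on geometries from B3LYP-D3(BJ)/def2-SVP in the gas phase wherever nothing else is named, with each barrier counted from the complex of the two partners. We write the end of the path down before the climb, and the calculation finds a reaction energy in electronic energy between the minima at the two ends of the path at ωB97M-V/def2-TZVP//B3LYP-D3(BJ)/def2-SVP in the gas phase that comes to -45.5 kcal/mol. The climb itself comes out as a barrier in electronic energy above the complex of the two partners at ωB97M-V/def2-TZVP//B3LYP-D3(BJ)/def2-SVP in the gas phase that comes to 14.5 kcal/mol. Set against that number, the blind forecast of 13.5 kcal/mol for the barrier in electronic energy above the complex of the two partners at ωB97M-V/def2-TZVP//B3LYP-D3(BJ)/def2-SVP in the gas phase was 1.0 kcal/mol too low, which counts as a hit.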